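Let us start with what the forecaster could see, and what not. It had the drawn structures, the list of bonds that change, and the question; it had no number from any calculation. On the board we have `C/[CH:6]=[CH:9]\N.N[CH2:5][CH:3]=O>>C[C@H:6]([C@H:9](N)[CH:3]=O)[CH2:5]N`, and partner A is `N[CH2:5][CH:3]=O`, which bears C3 and C5, and partner B is `C/[CH:6]=[CH:9]\N`, which bears C6 and C9. Reading the drawing is free to all of us. C5 carries an amino group and is joined to the aldehyde carbon C3. C6 carries a methyl group, C9 carries an amino group, and a double bond joins them. In the product C5 is attached to C6 and C3 to C9, so the aminomethyl group has left the aldehyde carbon. C5-C6 forms, C3-C9 forms, and C5-C3 breaks. C9-C6 drops to a single bond. The reacting atoms C3, C5, C6 and C9 make a ring of four atoms at the transition state.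

Now the forecast itself. The forecaster pictured C5 caught between its old neighbour C3 and its new neighbour C6. The forecaster reasoned that the amino and carbonyl groups could give only partial polar help. It thought that C3 pairing with C9 was the less natural match for an enamine. The forecaster argued that a saturated carbon should be a poor bridging atom, and that the four-membered arrangement would offer poor continuous overlap. From this it expected a barrier above those of ordinary additions. For the geometry, the migrating carbon should sit roughly midway between its two neighbours. The forecaster expected C5-C3 to be stretched, and it expected C5-C6 to be somewhat longer still because the forecaster thought that breaking would run slightly ahead of making. The transition state as a whole was expected to lie near the middle of the path.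

We turn to the optimised saddle point, and we take the migrating carbon's two contacts one at a time. On the side of the new neighbour, the structure has C5-C6 measuring 2.34 Å at the transition state. For that distance, the forecast of 2.25 Å for C5-C6 is 0.09 Å shorter than the calculated value and counts as a hit. On the side of the aldehyde carbon, we find C5-C3 measuring 1.98 Å, set against C5-C3 measuring 1.51 Å at the reactant end of the path. The blind forecast of 2.05 Å for C5-C3 at the transition state is 0.07 Å longer than the calculated value and counts as a hit. The remaining contact of the ring is C3-C9, and C3-C9 at the transition state, 1.65 Å, is shorter than C5-C6, 2.34 Å.

Next question: how far has each bond come? A word on bookkeeping: charges are IAO charges and bond orders are Wiberg bond orders in the IAO basis, at B3LYP-D3(BJ)/def2-SVP. Bond by bond, C3-C9 stands at 73% of its change in bond order at the transition state, C5-C3 stands at 50% of its change in bond order and C5-C6 stands at 25% of its change in bond order. Across the ring, the three forming and breaking bonds have made 50% of their change in bond order on average. As to where the saddle point lies on the path, the blind forecast that the transition state would be central holds: the saddle point is central. The vibration that carries the system over it appears as a single imaginary frequency of 734i cm-1, and C5-C3 makes up 58% of the stretching of the three forming and breaking bonds in the imaginary mode.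

What remains is the height of the climb. The convention before any energy goes on the board: unless something else is named, an energy here is an electronic energy at M06-2X/def2-TZVP on geometries from B3LYP-D3(BJ)/def2-SVP in the gas phase, and a barrier is counted from the complex of the two partners. The product side is reached with a reaction energy in electronic energy between the minima at the two ends of the path at M06-2X/def2-TZVP//B3LYP-D3(BJ)/def2-SVP in the gas phase that comes to -16.2 kcal/mol. For the climb itself the calculation finds a barrier in electronic energy above the complex of the two partners at M06-2X/def2-TZVP//B3LYP-D3(BJ)/def2-SVP in the gas phase that comes to 66.6 kcal/mol. Against that number, the blind forecast of 57.0 kcal/mol for the barrier in electronic energy above the complex of the two partners at M06-2X/def2-TZVP//B3LYP-D3(BJ)/def2-SVP in the gas phase lies 9.6 kcal/mol under the calculated value.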